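Begin with the drawn structures: `c1c2c(ccc1)C(N(NC(=O)/[CH:5]=[CH:6]/c1c3cccnc3n(c1-c1ccccc1)C)C2)=O.[cH:7]1[cH:3]o[cH:1][cH:8]1>>c1ccc2CN(C(c2c1)=O)NC(=O)[C@@H:5]1[C@@H:1]2O[C@H:3]([C@H:6]1c1c(n(c3c1cccn3)C)-c1ccccc1)[CH:7]=[CH:8]2`. What can be read off them before anything is computed? In the substrate, C5 and C6 are the two alkene carbons. C5 bears a carbonyl group. C6 is bonded to the five-membered ring of a fused ring system, next to the ring carbon that bears a phenyl group. In the furan, C1 and C3 flank the ring oxygen, and C7 and C8 lie between them. On the right, C6-C3 and C5-C1 have formed, and C6-C5 has dropped to a single bond. C3-C7 and C8-C1 have dropped to single bonds as well, while C7-C8 has risen to a double bond. In the product the furan oxygen bridges a six-membered carbon ring.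

As drawn, the step is a Diels-Alder reaction.

Two things have to be known: how high the barrier stands, and how long each forming bond is at the transition state. What could be argued from the drawing? The forecaster was shown the structures, the changing bonds, the method and what was asked, but no number. The forecaster reasoned that the furan would be a poor diene, since the step destroys the stabilisation of its ring. It judged the single carbonyl a weak acceptor. The forecaster thought the fused ring would push density into the alkene and lower its electrophilicity. It expected part of the conjugation from that ring to the carbonyl to be given up at the saddle point. It also expected the substituted ring to hinder approach at C6. The forecaster concluded that these effects should raise the barrier.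

For the lengths, the forecaster reasoned that C6 would be the electrophilic end, being the carbon beta to the carbonyl. It expected C3 to bond there first, with negative charge building at C5. It judged that hindrance at C6 would moderate this preference and would not reverse it. The forecaster expected a short C6-C3 and a clearly longer C5-C1.

What does the calculation have to say on each of these?

The neural network potential OrbMol v2 produced the energies and structures. The potential approximates ωB97M-V/def2-TZVPD. Energies and geometries both include a correction from a small network taught on like steps at the potential's target DFT level. Barriers are counted from the partners' complex, in gas-phase electronic energy.

How high, then, is the step? The calculation arrives at an activation barrier of 27.8 kcal/mol. The blind forecast of 28.0 kcal/mol for the barrier ended up 0.2 kcal/mol too high. Only one starting conformer and arrangement of the partners was followed.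

And how do the two sides of the step compare? Here the figure is a -0.3 kcal/mol reaction energy, from the first minimum to the last.

Energies alone leave the geometry open, so what has happened to the bonds at the transition state? GFN2-xTB gave the Wiberg bond orders and the charges. For the forming bonds the saddle point has a C6-C3 bond order of 0.40 in the transition state and a C5-C1 bond order of 0.33. The old alkene bond comes with a C6-C5 bond order of 1.38. Within the furan ring the same structure has a C3-C7 bond order of 1.27, a C7-C8 bond order of 1.57 and a C8-C1 bond order of 1.30.

What do the finished bonds measure, as a yardstick for the distances that matter? The calculation finds C6-C3 at 1.57 Å at the product end and a C5-C1 distance of 1.58 Å at the end of the path.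

That leaves the two distances at the saddle point, each to be checked on its own. The optimised structure shows C6-C3 at 2.05 Å at the saddle point. The forecast of 2.06 Å for C6-C3 turned out 0.01 Å too long. For the other forming bond it has C5-C1 of length 2.15 Å in the transition state. The forecast of 2.36 Å for C5-C1 came out 0.21 Å too long. The carbonyl group on the alkene lies away from the diene (exo), and the other approach is not told here.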